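Start with the reactant, `CC[CH:1](O)[C-:9]=[NH2+:5]`. C1 carries an ethyl group, a hydroxyl group and the hydrogen H1. Its neighbour C9 is drawn with a formal negative charge and bears no hydrogen; it is doubly bonded to N5, which is drawn with a formal positive charge and two hydrogens. In the product, `CC/[C:1](O)=[CH:9]/[NH2:5]`, the former H1 sits on C9, and N5 is a plain amino group. The hydrogen moves from one carbon to the carbon next door: C1-H1 breaks, C9-H1 forms. As drawn, C1-C9 rises to a double bond and N5-C9 drops to a single bond. C1, C9 and H1 make up a three-membered ring at the saddle point, with N5 outside it.

Where does H1 sit between its two carbons at the top of the path? In the starting minimum the optimised structure has a C1-H1 distance of 1.11 Å at the reactant end of the path. At the saddle point the hydrogen bridges both carbons, and C9-H1 at the transition state, 1.33 Å, is shorter than C1-H1, 1.37 Å.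

How much bonding does each contact hold there? For what comes next, the bond orders are of Wiberg's kind, in the IAO basis and the charges are IAO charges, at B3LYP-D3(BJ)/def2-SVP. The calculation finds a bond order of 0.46 for C9-H1 at the transition state and a bond order of 0.42 for C1-H1. What of the two skeleton bonds? They show a bond order of 1.36 for C1-C9 and a bond order of 1.32 for N5-C9. Where does this point lie between the two ends? By the progress of the bonds to hydrogen, the two forming and breaking bonds have made 51% of their change in bond order on average, and the transition state is central.

Does H1 travel with a change of charge? It carries a charge of 0.13 e on H1 at the reactant end of the path and a charge of 0.17 e on H1 at the transition state.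

Now the energies, for which the level is ωB97M-V/def2-TZVP//B3LYP-D3(BJ)/def2-SVP in the gas phase and the energies are given in electronic energy, unless something else is named; a barrier is counted from the minimum at the reactant end of the path. How high is the climb through that bridged arrangement? Computed for this shift is a barrier of 24.6 kcal/mol in electronic energy above the minimum at the reactant end of the path at ωB97M-V/def2-TZVP//B3LYP-D3(BJ)/def2-SVP in the gas phase. And where does the step end? The enol-type product comes out with a reaction energy in electronic energy between the minima at the two ends of the path at ωB97M-V/def2-TZVP//B3LYP-D3(BJ)/def2-SVP in the gas phase that comes to -29.3 kcal/mol.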